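`C[C@@:9]1(C(F)(F)F)[CH2:3][C:5](=O)[O:2]1`

Notes to self, lactone fragmentation. C9 carries a methyl group and a trifluoromethyl group, C3 next to it is a methylene, and C5 holds the carbonyl oxygen. The reactant `C[C@@:9]1(C(F)(F)F)[CH2:3][C:5](=O)[O:2]1` is drawn with a four-membered ring. C3-C5 and C9-O2 break. C3-C9 rises to a double bond, and O2-C5 rises to a double bond as well. What comes out is `C=C(C)C(F)(F)F` and `O=C=O`.

From the structures one would expect a polarised transition state with positive character at C9. The forecaster reasoned that C9-O2 should stretch further than C3-C5. It thought that the methyl group would help that positive character. It argued that the trifluoromethyl group would work against it and raise the barrier. Netting the two, it expected a barrier somewhat above that of a plain alkyl case. On the energy of the whole step, the forecaster reasoned that opening the ring and making carbon dioxide should outweigh the lost ester linkage and carbon-carbon bond. The trifluoromethyl group should count slightly against the alkene, but the step should still run downhill.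

Time to pin down the energies. Unless something else is named, an energy here is an electronic energy at ωB97M-V/def2-TZVP on geometries from B3LYP-D3(BJ)/def2-SVP in the gas phase, and a barrier is counted from the reactant at its lowest located minimum. For the saddle point the calculation finds a 45.3 kcal/mol barrier in electronic energy above the reactant at its lowest located minimum at ωB97M-V/def2-TZVP//B3LYP-D3(BJ)/def2-SVP in the gas phase. On the height of that saddle point, the blind forecast of 46.0 kcal/mol for the barrier in electronic energy above the reactant at its lowest located minimum at ωB97M-V/def2-TZVP//B3LYP-D3(BJ)/def2-SVP in the gas phase was 0.7 kcal/mol too high, which counts as a hit. Across the whole step the calculation has a reaction energy of -8.2 kcal/mol in electronic energy between the separate, relaxed molecules of the two sides at ωB97M-V/def2-TZVP//B3LYP-D3(BJ)/def2-SVP in the gas phase. The blind forecast of -12.0 kcal/mol for the reaction energy in electronic energy between the separate, relaxed molecules of the two sides at ωB97M-V/def2-TZVP//B3LYP-D3(BJ)/def2-SVP in the gas phase was 3.8 kcal/mol too low.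

So far that is the plain electronic surface, and the same saddle point can be quoted in other kinds of energy. Zero-point energy is the vibrational energy that a molecule keeps even in its lowest quantum state. Including it, the saddle point comes with a 42.7 kcal/mol barrier in electronic energy with zero-point energy above the reactant at its lowest located minimum at ωB97M-V/def2-TZVP//B3LYP-D3(BJ)/def2-SVP in the gas phase. Enthalpy brings a 43.1 kcal/mol barrier in enthalpy above the reactant at its lowest located minimum at ωB97M-V/def2-TZVP//B3LYP-D3(BJ)/def2-SVP in the gas phase. The free energy step gives a 42.2 kcal/mol barrier in free energy (harmonic, 1 atm) above the reactant at its lowest located minimum at ωB97M-V/def2-TZVP//B3LYP-D3(BJ)/def2-SVP in the gas phase. Handling the low modes differently gives a 42.3 kcal/mol barrier in free energy (low modes after Grimme, 1 atm) above the reactant at its lowest located minimum at ωB97M-V/def2-TZVP//B3LYP-D3(BJ)/def2-SVP in the gas phase. The other standard state comes with a 42.2 kcal/mol barrier in free energy (harmonic, 1 M) above the reactant at its lowest located minimum at ωB97M-V/def2-TZVP//B3LYP-D3(BJ)/def2-SVP in the gas phase. Its low-mode partner is a 42.3 kcal/mol barrier in free energy (low modes after Grimme, 1 M) above the reactant at its lowest located minimum at ωB97M-V/def2-TZVP//B3LYP-D3(BJ)/def2-SVP in the gas phase.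

Now keep the structures and swap the method. On the geometries optimised at B3LYP-D3(BJ)/def2-SVP, the saddle point's and those of the minima on both sides, the barrier in electronic energy above the reactant at its lowest located minimum in the gas phase comes to 40.0 kcal/mol at B3LYP-D3(BJ)/def2-SVP, 44.5 kcal/mol at ωB97X-D/6-311+G(d,p), 47.2 kcal/mol at ωB97X-D/def2-SVP, 44.8 kcal/mol at ωB97X-D/def2-TZVP and 45.3 kcal/mol at ωB97M-V/def2-TZVP. Set against the level of the geometries, in electronic energy in the gas phase, the change from B3LYP-D3(BJ)/def2-SVP to ωB97X-D/6-311+G(d,p)//B3LYP-D3(BJ)/def2-SVP raises the barrier, counted from the reactant at its lowest located minimum, by 4.5 kcal/mol. Likewise, in electronic energy in the gas phase, the change from B3LYP-D3(BJ)/def2-SVP to ωB97X-D/def2-SVP//B3LYP-D3(BJ)/def2-SVP raises the barrier, counted from the reactant at its lowest located minimum, by 7.2 kcal/mol. Finally, in electronic energy in the gas phase, the change from B3LYP-D3(BJ)/def2-SVP to ωB97X-D/def2-TZVP//B3LYP-D3(BJ)/def2-SVP raises the barrier, counted from the reactant at its lowest located minimum, by 4.8 kcal/mol.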